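Working from `Brc1ccc([C:9](/[CH:7]=[CH:8]\[CH3:2])=[O:4])cc1>>Brc1ccc(/[C:9](=[CH:7]/[CH:8]=[CH2:2])[OH:4])cc1`, the two bonds to account for are H2-O4, which forms, and H2-C2, which breaks. As drawn, from left to right, this step is a [1,5] sigmatropic shift of hydrogen from a methyl group, cis to the carbonyl group, to the oxygen of an enone or enal, giving a dienol. The reactant is an aryl ketone. Its carbonyl carbon C9 carries the oxygen O4, a benzene ring with bromine para to C9, and the alkene carbon C7. C7 bears one hydrogen and is double-bonded to C8, which bears one hydrogen and the methyl carbon C2. H2 is one of the three hydrogens on C2, and O4 bears no hydrogen in the reactant. The chain linking the two ends of the shift runs C2, C8, C7, C9, O4. Along that chain the drawn bonds alternate: C2-C8 rises to a double bond, C8-C7 drops to a single bond, C7-C9 rises to a double bond, and C9-O4 drops to a single bond. The product has a hydroxyl group on C9, carrying H2, and C2 is now a methylene end with two hydrogens.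

The geometries come from B3LYP-D3(BJ)/def2-SVP; the barriers, electronic energies in the gas phase, count from the reactant at its lowest located minimum. +3.0 kcal/mol: by so much this step's barrier moves from B3LYP-D3(BJ)/def2-SVP, 27.4 kcal/mol, to ωB97M-V/def2-TZVP, 30.4 kcal/mol. Computed alike, 225 steps of its class show a median move of +2.9 kcal/mol; the middle eight tenths reach from +2.1 kcal/mol to +3.7 kcal/mol: this step lies inside that span. The class's median added to the barrier at B3LYP-D3(BJ)/def2-SVP estimates the barrier at ωB97M-V/def2-TZVP for a next step computed alike, 0.8 kcal/mol being the allowance: in the class itself that held for eight of ten or more of the steps. If nothing is added, this step's barrier at B3LYP-D3(BJ)/def2-SVP is 3.0 kcal/mol off the one at ωB97M-V/def2-TZVP; after the median is added the sum, 30.3 kcal/mol, stands 0.1 kcal/mol away, within the allowance. This step is one of the 225 steps counted.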